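The bonds to be made are read from the reaction as drawn, `[N-:3]=[N+:5]=[O:7].c1cncc(C[C:6]#[CH:8])c1>>c1cncc(C[c:6]2[o:7][n:5][n:3][cH:8]2)c1`: O7-C6 and N3-C8. As drawn, from left to right, this step is a 1,3-dipolar cycloaddition of nitrous oxide to an alkyne.

No bond is drawn as broken outright. Nitrous oxide is a chain of three atoms, with a formal negative charge on the terminal N3, a formal positive charge on the central N5, and O7 uncharged at the other terminus. The alkyne is a terminal one: C8 carries a hydrogen and C6 carries a methylene group, whose other bond goes to a carbon of a pyridine ring, meta to the ring nitrogen. The two ends of the chain meet the two alkyne carbons, the oxygen O7 at the substituted carbon C6 and the nitrogen N3 at the hydrogen-bearing carbon C8. These two new bonds close the five-membered ring of the product, an oxadiazole. C6-C8, a triple bond in the alkyne, and O7-N5 and N5-N3, each drawn double in nitrous oxide, all stand in that ring as ring bonds.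

Nothing was optimised in a solvent model: the gas-phase geometries are kept, and the energy in such a model is computed on them as they are; barriers are heights above the separated molecules; the barriers told here are electronic energies, all at B3LYP-D3(BJ)/def2-SVP. The barrier of this step is 22.9 kcal/mol in the gas phase, 24.1 kcal/mol in a conductor-like polarizable continuum model of acetonitrile, a shift of +1.2 kcal/mol with the change of medium. Looking at all 99 counted steps of this class, the shifts centre on a median of +1.7 kcal/mol, with eight of ten inside +1.3 kcal/mol to +2.3 kcal/mol; this step, itself counted, lies below that span. Where a further step of this class comes in, add 1.7 kcal/mol to its barrier in the gas phase to estimate the one in the conductor-like model of acetonitrile, the margin being 0.6 kcal/mol, the farthest that the span runs from its median; no error of a continuum model is in that margin, only the spread of the shift. Worked through for this step, 22.9 kcal/mol plus 1.7 kcal/mol equals 24.6 kcal/mol; the calculation in the conductor-like model of acetonitrile gives 24.1 kcal/mol, so that 0.5 kcal/mol lies between the two, inside the margin; the barrier in the gas phase, left as it is, lies 1.2 kcal/mol from the value computed in the conductor-like model of acetonitrile; the margin goes by the span's longer side, so a step past the end that lies nearer the median may still be inside it.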